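`[CH2:3]1CNC[CH2:2][N:4]1[C:5]([c:1]1nn(c(n1)-c1ccc2N(C([C@@H](N(C3CCCC3)c2c1)C)=O)C)-c1ccc(cc1)C)=[O:6]`

A: The part that moves is C5-N4, the bond joining the carbonyl carbon to a nitrogen of the piperazine ring in this molecule: `[CH2:3]1CNC[CH2:2][N:4]1[C:5]([c:1]1nn(c(n1)-c1ccc2N(C([C@@H](N(C3CCCC3)c2c1)C)=O)C)-c1ccc(cc1)C)=[O:6]`

B: The step is a turn around the carbon-nitrogen bond of a tertiary amide.

A: C5 carries O6 and links to C1 of the triazole ring, while N4 carries the ring methylene groups C2 and C3. The opposite nitrogen of the piperazine bears a hydrogen. Farther out, the triazole holds a methylphenyl group and a fused bicyclic lactam with a cyclopentyl group and a stereocentre. The side of O6 is held by C2 in the form it leaves and by C3 in the form it reaches.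

B: What supplied the numbers here?

A: The source of structures and energies is a neural network potential, OrbMol v2.

B: The forecaster worked from the drawing alone and reasoned that the nitrogen lone pair fed the carbonyl, and that turning the bond removed this donation, which made the barrier mostly lost resonance. It judged that the electron-poor triazole made C5 more electrophilic and strengthened the donation a little. With only ring nitrogens beside C1 and no bulky ortho groups, it saw little crowding in the ground state and little strain to release on twisting. It treated N4 as an ordinary dialkyl amide nitrogen, with the second ring nitrogen trimming the donation weakly through the sigma framework. In the gas phase, it reasoned, nothing gave the polar form extra stabilisation, which placed the barrier a little under the familiar values for such amides. It saw C2 and C3 as equivalent methylene groups, leaving only the remote stereocentre and distant ring conformation to separate the two ends, which it took to be almost equal in energy. At the saddle point it pictured the nitrogen pyramidalising and the axis stretching as it lost its double-bond character.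

A: What basis do the energies have?

B: Counting starts at the first minimum, in gas-phase electronic energy.

A: The computation yields a climb of 16.3 kcal/mol to the saddle point.

B: The path began from one starting conformer.

A: The forecast of 15.0 kcal/mol for the barrier turned out 1.3 kcal/mol too low. The same profile contains a barrier of 15.2 kcal/mol for the way back.

B: How do the two ends compare?

A: The step ends 1.1 kcal/mol above its start. On end minus start the forecaster offered 0.1 kcal/mol, which is 1.0 kcal/mol too low.

B: What does the axis do?

A: C5-N4 moves from 1.35 Å through 1.43 Å at the saddle to 1.35 Å. The guess of 1.45 Å for the axis at the saddle point lay 0.02 Å too long.

B: How does the geometry at N4 respond?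

A: In the form it leaves the total of the bond angles around N4 is 360°, at the saddle point about 335°, in the form it reaches 359°. At the transition state C2 and C3 straddle the carbonyl plane and lean toward O6.

B: What do the torsions around the axis report?

A: At the transition state the dihedral angle O6-C5-N4-C3 comes to 62°; it is about 175° in the form it leaves and about 10° in the form it reaches. The dihedral angle O6-C5-N4-C2 runs from about -10° in the form it leaves to -62° at the transition state and to about 180° in the form it reaches.

B: What happens at C5?

A: C5-O6 is 1.22 Å in the form it leaves, 1.20 Å in the transition structure and 1.22 Å in the form it reaches. C5-C1 goes from 1.50 Å in the form it leaves to 1.49 Å in the transition state and to 1.50 Å in the form it reaches. A turn about C1-C5 comes with the motion.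

B: What reference stands behind the source?

A: The potential was fitted to ωB97M-V/def2-TZVPD.

B: Is there another route for this bond?

A: Only one of the two paths over the top was calculated.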